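Which bonds change, and between which named atoms, in `CO[CH2:2][CH2:3][O:1][C:7](SC)=[S:9]>>CO[CH:2]=[CH2:3].CS[C:7](=[O:1])[SH:9]`, and how high is the barrier of this step?

The ring of atoms in which the bonds change stands at the saddle point and has six members: H2, C2, C3, O1, C7 and S9, taken in turn around it, with S9 joined back to H2. The step drawn here, read from left to right, is a Chugaev elimination.

The reactant `CO[CH2:2][CH2:3][O:1][C:7](=[S:9])SC` is one neutral molecule, a dithiocarbonate ester, and no atom in the reaction as drawn carries a formal charge. Its two-carbon chain consists of C2 and C3. C2 carries a methoxy group, H2 and one further hydrogen. C3 carries two hydrogens and O1. O1 is the oxygen between C3 and C7, and it links the chain to the carbon of the dithiocarbonate group. C7 has three neighbours: O1 by a single bond, S9 by a double bond, and the sulfur of a methylthio group by a single bond. The methoxy group on C2 and the methylthio group on C7 are the substituents on the reacting atoms, and neither has a bond that changes. S9 carries no hydrogen in the reactant, and C2 is joined to O1 through C3.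

One bond forms: H2-S9. Two bonds break: H2-C2 and C3-O1. The single molecule thereby gives two. One is the alkene `[CH2:3]=[CH:2]OC`, in which C2-C3 rises to a double bond, with the methoxy group and one hydrogen on C2 and two hydrogens on C3. The other is `CS[C:7](=[O:1])[SH:9]`, in which O1-C7 rises to a double bond, C7-S9 drops to a single bond, and S9 now bears the former H2.

In this class one molecule passes through the saddle point; level, geometries and harmonic frequencies: B3LYP-D3(BJ)/def2-SVP; an ideal gas, 298.15 K, 1 atm; barriers count from the reactant at its lowest located minimum. A Gibbs free energy of activation adds to the electronic barrier the changes in zero-point energy, thermal enthalpy and, times minus the temperature, entropy. In electronic energy 39.4 kcal/mol, in free energy 34.8 kcal/mol: this reaction's correction comes to -4.6 kcal/mol. In the 109 reactions counted for this class the median correction is -4.8 kcal/mol, four in five from -5.9 kcal/mol to -3.2 kcal/mol; here it lies inside that range. What to try on a further reaction of the class: take off 4.8 kcal/mol, allow a margin of 1.6 kcal/mol; at least four cases in five stayed inside that. What the median correction gives here, 34.6 kcal/mol, misses the computed 34.8 kcal/mol by 0.2 kcal/mol: inside the margin.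

How often such an estimate holds was counted on some computed cases of the class; for further cases it may hold less often.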